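`[CH:1]#[N+:3][S-:9].C/[CH:2]=[N:4]/c1ccccc1`

C1-N4 and S9-C2 are the two bonds that have to be made in `[CH:1]#[N+:3][S-:9].C/[CH:2]=[N:4]/c1ccccc1>>C[C@H:2]1[S:9][N:3]=[CH:1][N:4]1c1ccccc1`.

The step drawn here, read from left to right, is a 1,3-dipolar cycloaddition of a nitrile sulfide to an imine.

What are the two molecules on the left? The nitrile sulfide is a chain of three heavy atoms, C1, N3 and S9 in a row, with a triple bond C1-N3. N3 carries a positive formal charge and S9 a negative one. The imine has its double bond N4-C2, and it is drawn as the E isomer.

What stands on the right? One molecule, with a ring of five atoms: one sulfur, two nitrogens and two carbons. N3 and S9 carry no formal charge there.

Which bonds are gone? The drawing cuts no link between two atoms outright. Two multiple bonds lose a bond each: C1-N3 drops to a double bond, and N4-C2 drops to a single bond.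

What sits at the reacting atoms? C2 bears the methyl group and N4 bears the phenyl group, and the new bonds put S9 on the carbon with the methyl group and C1 on the nitrogen with the phenyl group. On the right, C2 is a stereocentre, drawn as one enantiomer.

The class is one in which two molecules become one; energies, geometries and harmonic frequencies alike come from B3LYP-D3(BJ)/def2-SVP, gas phase; for both reaction energies the reactant side's energy is taken off the product side's: a difference between the separate, relaxed molecules of the two sides. This step has an electronic reaction energy of -44.6 kcal/mol; with zero-point energy it stands at -39.5 kcal/mol: a correction of +5.1 kcal/mol. The correction is a change in zero-point energy, the energy that every vibration keeps even at absolute zero: one molecule made from two has more vibrations than the two had together. Leaving the class aside and counting all 22,029 computed steps in which two molecules become one, none larger than 28 non-hydrogen atoms, the corrections centre on a median of +4.5 kcal/mol, with four in five between +3.4 kcal/mol and +5.6 kcal/mol; where no class is known, add 4.5 kcal/mol to the electronic reaction energy and keep a margin of 1.1 kcal/mol. That margin comes from the classes counted, most of them cycloadditions, and holds less often outside them. Within the class, over 69 counted steps, the correction has its median at +3.9 kcal/mol; +3.4 kcal/mol to +4.7 kcal/mol holds four of five; the step told here stands over that range. To estimate the reaction energy with zero-point energy of a further step of this class, add 3.9 kcal/mol to its electronic reaction energy and allow 0.8 kcal/mol (how far that range reaches from its median); such a margin covers the correction alone and says nothing of how accurate either reaction energy is. Worked on this step, the rule by the count of molecules gives -40.1 kcal/mol; computed: -39.5 kcal/mol; 0.6 kcal/mol apart, inside the count's margin of 1.1 kcal/mol. By the class's rule the estimate is -44.6 kcal/mol plus 3.9 kcal/mol, or -40.7 kcal/mol: a gap of 1.2 kcal/mol to the computed -39.5 kcal/mol, outside that rule's margin of 0.8 kcal/mol; on this step the rule by the count of molecules is the closer of the two.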